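Student: When these two molecules join, what happens to each bond along the way, and where does the top of the hill lie?

Let us begin at the reactant end, with every bond still as drawn. One partner is `[H]/[N:9]=[NH+:3]/[CH-:6]C`. It is a chain of three reacting atoms: the carbon C6, which carries a methyl group and a formal negative charge, the nitrogen N3, which carries a formal positive charge, and the terminal nitrogen N9, which is drawn with a double bond to N3 and bears one hydrogen. The other partner is `N[CH2:7]O`, a single carbon, C7, that holds an amino group, a hydroxy group and the hydrogen H7.

Now look at the product, `C[CH:6]([NH:3][NH2:9])[CH:7](N)O`. C7 is attached to C6, so C7-C6 forms. The former H7 sits on N9, so N9-H7 forms. H7 is gone from C7, so C7-H7 breaks. In the drawing N3-N9 drops to a single bond. Count the atoms involved: C6, N3, N9, H7 and C7. They close a ring of five atoms in the transition state, with the hydrogen as one member of that ring.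

That leaves the questions the drawings cannot settle. How high is the climb? Where on the path does the transition state lie? Do the bond changes come in one go, or is there a pause between them? And at the top, which of the changes has come further?

Two conventions come before any number. For the bonds, by bond order is meant the Wiberg bond order in the IAO basis. For the energies, what follows is electronic energy at B3LYP-D3(BJ)/def2-SVP in the gas phase wherever nothing else is named, with each barrier counted from the complex of the two partners.

Take the shape of the path to start with: along the path the bonds change in one stage. As for the location of the top, the transition state lies at 34% of the stretch of the path in which the bonds change. At that place, keep your eye on H7, which sits between its old carbon and its new nitrogen, and on the gap between the two carbons. The calculation finds that at 34% of the stretch of the path in which the bonds change the electronic energy at B3LYP-D3(BJ)/def2-SVP in the gas phase is 45.2 kcal/mol above the complex of the two partners, with C7-C6 at 2.42 Å (bond order 0.31), N9-H7 at 1.24 Å (0.55), C7-H7 at 1.47 Å (0.39).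

This gives the height you asked about. The calculation gives a barrier of 45.2 kcal/mol in electronic energy above the complex of the two partners at B3LYP-D3(BJ)/def2-SVP in the gas phase. On the same geometries a second method gives a barrier of 46.2 kcal/mol in electronic energy above the complex of the two partners at ωB97M-V/def2-TZVP//B3LYP-D3(BJ)/def2-SVP in the gas phase.

Which changes have come further at the top? For the hydrogen's new bond against the carbon-carbon bond, at the transition state, N9-H7 is further along than C7-C6. For the hydrogen's old bond, at the transition state, C7-C6 is less advanced than C7-H7. And for the transition state as a whole, judged by how far the bond changes have come, the transition state is central.

What remains is the far end of the stretch. There the things to check are whether H7 has settled on N9, how distant it now is from C7, and how closely the two carbons have drawn to one another. The calculation finds that at 100% of the stretch of the path in which the bonds change the electronic energy at B3LYP-D3(BJ)/def2-SVP in the gas phase is 3.4 kcal/mol above the complex of the two partners, with C7-C6 at 1.86 Å (bond order 0.83), N9-H7 at 1.03 Å (0.92), C7-H7 at 2.26 Å (0.01).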